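`C[N:7]=[N+:9]=[N-:4].NC(=O)[CH:6]=[CH2:1]>>C[N:7]1[N:9]=[N:4][C@H:6](C(N)=O)[CH2:1]1`

`CC(C)[N:7]=[N+:9]=[N-:4].NC(=O)[CH:6]=[CH2:1]>>CC(C)[N:7]1[N:9]=[N:4][C@H:6](C(N)=O)[CH2:1]1`

The pair shown is made of two reactions of a single class: from left to right as drawn, a 1,3-dipolar cycloaddition of an azide to an alkene each time.

The single change between the two structures lies in the azide: the methyl member carries a methyl group on N7, and the isopropyl member carries an isopropyl group on N7. The left-hand side of each reaction holds two separate molecules. One is the azide, a chain of the three nitrogens N7, N9 and N4; the other is acrylamide, whose double bond C1-C6 joins a terminal methylene carbon, C1, to C6, the carbon that bears the primary amide group. The right-hand side holds one molecule, with a ring of five atoms running N7, N9, N4, C6, C1. In both members the right-hand side has two bonds that the left-hand side lacks: N7-C1 forms, and N4-C6 forms. No pair of atoms is parted as drawn: N7-N9 drops to a single bond, and C1-C6 drops to a single bond. The positive charge drawn on N9 and the negative charge drawn on N4 are absent from the right-hand side, where C6 is drawn with a defined configuration. The changed group sits directly on N7, an atom whose bonds change: on the left-hand side N7 is the end nitrogen of the azide, and on the right-hand side it is the ring nitrogen bonded to N9 and C1.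

The reaction energies compared are electronic ones, for the gas phase; the four numbers rest on the structures optimised at B3LYP-D3(BJ)/def2-SVP; a difference of 1.0 kcal/mol or less is too close to call; above that, the lower reaction energy is the more negative or less positive one; either member's reaction energy is a difference between the separate, relaxed molecules of the two sides: right-hand side less left-hand side.

At M06-2X/def2-TZVP the reaction energy of the methyl member is -30.8 kcal/mol and that of the isopropyl member -29.4 kcal/mol, so that the methyl member lies 1.4 kcal/mol lower.

The reaction energies at ωB97M-V/def2-TZVP are -33.7 kcal/mol (the methyl member) and -32.6 kcal/mol (the isopropyl member): a difference of 1.1 kcal/mol, and the methyl member lies lower.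

Run the isopropyl member's reaction forwards and the methyl member's backwards, on paper: the energy of that exchange is the isopropyl member's reaction energy less the methyl member's.

Putting ωB97M-V/def2-TZVP in place of M06-2X/def2-TZVP shifts the methyl member's reaction energy by -2.9 kcal/mol and the isopropyl member's by -3.2 kcal/mol: the difference goes from +1.4 kcal/mol to +1.1 kcal/mol, a change of 0.3 kcal/mol.

From 505 reactions of this class 490 pairs were formed and counted: one reaction energy shifts by 3.4 kcal/mol and a pair's difference by 0.2 kcal/mol (median sizes); in eight pairs out of ten the difference changes by 0.4 kcal/mol at most; a lower member can be named at M06-2X/def2-TZVP in 333 pairs: at ωB97M-V/def2-TZVP the same member is lower in 317, the other in none, and the call is too close in 16; that count includes this pair.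

For a pair of the class that was not counted, the difference at M06-2X/def2-TZVP is kept as the estimate at ωB97M-V/def2-TZVP, with 0.4 kcal/mol either way covering eight cases out of ten; in 317 of the 333 ranked pairs the lower member stays the same; one reaction energy alone shifts by 3.4 kcal/mol in the median, at least double the 0.2 kcal/mol of a difference; the counts compare one setting with the other and give no verdict on either level.

For this pair the rule is off by 0.3 kcal/mol, a miss within the 0.4 kcal/mol that covers eight pairs in ten; and the methyl member keeps the lower reaction energy from M06-2X/def2-TZVP to ωB97M-V/def2-TZVP.

How often such an estimate holds was counted on some computed cases of the class; for further cases it may hold less often.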